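What does each molecule on the two sides of the step `C1C[N+:3]([O-:5])=[CH:2]C1.CC[C:1](C(F)F)=[O:6]>>CC[C@@:1]1(C(F)F)[O:5][N:3]2CCC[C@@H:2]2[O:6]1` consist of, and which bonds between the labelled atoms are new and which are gone?

The step drawn here, read from left to right, is a 1,3-dipolar cycloaddition of a nitrone to a carbonyl group.

In the nitrone `[O-:5][N+:3]1=[CH:2]CCC1`, a five-membered ring with one nitrogen, C2 carries a single hydrogen and is double-bonded to N3. N3 carries O5, with the formal positive charge on N3 and the formal negative charge on O5. In the ketone `CC[C:1](=[O:6])C(F)F`, the carbonyl carbon C1 bears an ethyl group and a difluoromethyl group and is double-bonded to O6. The other side holds one molecule, `CC[C@:1]1(C(F)F)[O:6][C@H:2]2CCC[N:3]2[O:5]1`, made of two five-membered rings that share one bond. Two bonds form: C2-O6 joins the nitrone's carbon to the carbonyl oxygen, and O5-C1 joins the nitrone's oxygen to the carbonyl carbon. The double bonds of the left side are gone: C2-N3 drops to a single bond, and O6-C1 drops to a single bond. The ring that contains both new bonds runs C1, O5, N3, C2, O6 and back to C1. The formal charges on N3 and O5 are gone as well. C1 and C2 are stereocentres as drawn in the product.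

A single level serves throughout, B3LYP-D3(BJ)/def2-SVP in the gas phase, for geometries and harmonic frequencies too; throughout this class two molecules become one; both reaction energies are differences between the separate, relaxed molecules of the two sides, product side less reactant side. The electronic reaction energy of this step, -19.6 kcal/mol, becomes -15.8 kcal/mol with zero-point energy: the correction amounts to +3.8 kcal/mol. Zero-point energy is what vibrations hold even at absolute zero; where two molecules join, part of their translation and rotation turns into new vibrations, which add to the product side's zero-point energy. Taking every class together, over 22,029 computed steps in which two molecules become one, none larger than 28 non-hydrogen atoms, the median of the corrections is +4.5 kcal/mol and four in five fall between +3.4 kcal/mol and +5.6 kcal/mol; a step of an unknown class can go by this: add 4.5 kcal/mol to its electronic reaction energy, give or take 1.1 kcal/mol. That margin comes from the classes counted, most of them cycloadditions, and holds less often outside them. For the 36 steps counted in this class alone the correction has a median of +3.9 kcal/mol and spans +3.4 kcal/mol to +4.5 kcal/mol in four cases of five; this step's own correction lies inside that range. For a further step of the class: add 3.9 kcal/mol to its electronic reaction energy to obtain the one with zero-point energy; margin 0.6 kcal/mol, that range's farthest reach from its median; such a margin covers the correction alone and says nothing of how accurate either reaction energy is. On this step, by the count of molecules alone, -19.6 kcal/mol plus 4.5 kcal/mol gives -15.1 kcal/mol, 0.7 kcal/mol from the computed -15.8 kcal/mol: inside the count's margin of 1.1 kcal/mol. The class's rule, worked likewise: -19.6 kcal/mol plus 3.9 kcal/mol gives -15.7 kcal/mol, 0.1 kcal/mol from the computed -15.8 kcal/mol, inside the class's margin of 0.6 kcal/mol; of the two the class's rule lands nearer.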